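Question: which bonds change in the step `CC[C:7]#[N+:8][O-:1].O=C1CC[CH:4]=[C:6]1Br>>CC[C:7]1=[N:8][O:1][C@@:6]2(Br)C(=O)CC[C@@H:4]12`, and how high is its barrier?

On the left stands the nitrile oxide `CC[C:7]#[N+:8][O-:1]`, in which an ethyl group sits on C7, C7 is triply bonded to N8, and N8 is singly bonded to O1. N8 bears the formal positive charge and O1 the formal negative one. The chain C7, N8, O1 therefore has three atoms, with a carbon at one end and an oxygen at the other. The other molecule, `O=C1CC[CH:4]=[C:6]1Br`, is a ketone with a five-membered ring. Its carbonyl carbon is bonded to C6, and C6 carries the bromine atom. C6 is double-bonded to C4, which carries one hydrogen and is bonded to a methylene group of the ring. The ring double bond thus has a bromine-bearing carbon beside the carbonyl group at one end and a hydrogen-bearing carbon at the other.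

The chain has two ends and the double bond has two ends, so joining them closes a ring. The product as drawn shows which end goes where: C7 bonds to the hydrogen-bearing C4, and O1 bonds to the bromine-bearing C6. Two bonds form in this step, and no bond breaks. C7-N8 drops to a double bond, and C4-C6 drops to a single bond. The formal charges on N8 and O1 are gone in the product. The ethyl group, the bromine atom and the carbonyl group all stay where they were, so C6 ends up bonded to bromine, O1, the carbonyl carbon and C4. The product has a new five-membered ring, fused to the old ring along C4-C6. At the transition state, the reacting atoms form a ring of five atoms: C7, N8, O1, C6 and C4.

Each number in a solvent rests on single points at the gas-phase geometries, in electronic energy at B3LYP-D3(BJ)/def2-SVP, and is set against the gas phase; the barrier is counted from the complex of the two partners; up to 0.5 kcal/mol counts as about the same. The calculation gives a barrier of 21.0 kcal/mol in the gas phase. The conductor-like model lowers the barrier by 3.9 kcal/mol in acetonitrile and lowers it by 1.9 kcal/mol in toluene. SMD lowers the barrier by 3.9 kcal/mol in acetonitrile and lowers it by 1.5 kcal/mol in toluene. Which of the two continuum models is used, the conductor-like one or SMD, moves the barrier by no more than 0.5 kcal/mol for either solvent. Charges are IAO charges. The labelled atoms are C7, N8 and O1 of the nitrile oxide unit and the ring carbons C4 and C6, and at them C7-C4 forms, O1-C6 forms, C7-N8 drops to a double bond and C4-C6 drops to a single bond. Signs aside, the labelled atoms bear 0.13 e less charge at the transition state than at the reactant end of the path. Of every 100 steps computed alike whose labelled atoms bear over 0.10 e less charge, signs aside, at the transition state, acetonitrile in the conductor-like model lowers the barrier in 31, leaves it about the same in 36 and raises it in 33: this step is one of the 31 with the lower barrier; in SMD acetonitrile lowers this step's barrier.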